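At the reactant end of the path, before any bond has started to change, two molecules stand on the left of the arrow and one on the right: `[CH2:7]=[O+:5][O-:9].O=C1CCC[CH:6]=[C:1]1Cl>>O=C1CCC[C@H:6]2[O:9][O:5][CH2:7][C@@:1]12Cl`.

The step drawn here, read from left to right, is a 1,3-dipolar cycloaddition of a carbonyl oxide to an alkene.

What is the carbonyl oxide here? It is `[CH2:7]=[O+:5][O-:9]`, a chain of three heavy atoms. C7 is a methylene end with two hydrogens, joined by a double bond to O5. O5 carries the formal positive charge and is joined by a single bond to O9, which carries the formal negative charge.

What is the alkene? It is `O=C1CCC[CH:6]=[C:1]1Cl`, a ketone whose ring holds six carbon atoms. The double bond of that ring runs between C1 and C6.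

What sits on the two alkene carbons? C1 bears a chlorine atom and is bonded directly to the carbonyl carbon of the ring. C6 bears one hydrogen and is bonded to a ring methylene group. Three methylene groups in a row lead from C6 round to the carbonyl carbon.

Which end of the chain meets which alkene carbon? The methylene end C7 meets C1, the carbon with the chlorine, and the terminal oxygen O9 meets C6. C7-C1 forms and O9-C6 forms: two new bonds, one at each end of the chain.

What becomes of the two double bonds? C7-O5 drops to a single bond, and C1-C6 drops to a single bond. The link between the two oxygens is a single bond on both sides of the arrow, and the product has no formal charge on O5 or O9.

What stands at the product end? It is `O=C1CCC[C@H:6]2[O:9][O:5][CH2:7][C@@:1]12Cl`, with two rings sharing one bond. The ring of six carbons keeps its ketone, and a new ring of five atoms holds two oxygens and three carbons. The path round the new ring runs C1, C7, O5, O9, C6 and back to C1. C1 now carries the chlorine, the carbonyl carbon, C6 and C7. C6 carries its hydrogen, a ring methylene group, O9 and C1. Both are drawn with a fixed configuration.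

How far have C7-C1 and O9-C6 come when the path crosses its saddle point?

How far a bond has come means the share that it has made of its change in Wiberg bond order between the path's two ends; energies are electronic, at B3LYP-D3(BJ)/def2-SVP, in the gas phase, counted from the complex of the two partners. The barrier comes to 2.5 kcal/mol, the reaction energy to -48.7 kcal/mol. The saddle point has C7-C1 at 2.45 Å (bond order 0.20) and O9-C6 at 2.22 Å (bond order 0.26).

The 66 steps of its class, computed alike, have a median of 21% for how far the two forming bonds have come at the saddle point, and eight of ten lie between 17% and 27%; here it is 22% on the mean: this step lies inside that span. Halved at the median of their reaction energies, -52.5 kcal/mol, these steps show a median of 20% at the saddle points of the more downhill half and of 25% in the other half: in this class the bonds have come less far at the saddle points of the more downhill steps; this step is of the less downhill half. Beside two other classes computed alike, from the most downhill on, each with its median reaction energy and the median of how far the bonds have come at its saddle points: this step's class, 66 steps: -52.5 kcal/mol, 21%; a four-electron ring opening of a 2H-oxete, 216 steps: -27.6 kcal/mol, 48%; a four-centre beta-elimination of a 2-substituted ethylsilane, 81 steps: -6.6 kcal/mol, 54%. A next step of this step's class has 6 points to allow for around the class's median: eight of ten or more of its steps keep within that; less far the more downhill that next step is.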